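`CC(=O)O/[CH:2]=[CH:1]/[CH:5]=[CH:9]/C.N#C[C:7]#[CH:3]>>CC(=O)O[C@H:2]1[CH:1]=[CH:5][C@@H:9](C)[C:7](C#N)=[CH:3]1`

`CO/[CH:2]=[CH:1]/[CH:5]=[CH:9]/C.N#C[C:7]#[CH:3]>>CO[C@@H:2]1[CH:1]=[CH:5][C@H:9](C)[C:7](C#N)=[CH:3]1`

One class holds both reactions shown: taken from left to right as drawn, either one is a Diels-Alder reaction with an alkyne as the dienophile.

Both the acetoxy member and the methoxy member start from the same alkyne, with a cyano group on C7 and a hydrogen on C3, and from the same four-carbon chain C2, C1, C5, C9, with a methyl group on C9. The left-hand side of each holds two separate molecules: this alkyne and the diene, whose double bonds lie between C1 and C2 and between C5 and C9, with a single bond between C1 and C5. The right-hand side of each holds one molecule, a six-membered carbon ring made up of C2, C1, C5, C9, C7 and C3. That side has two bonds that the left-hand side lacks, C9-C7 and C2-C3. C1-C2 and C9-C5 drop to single bonds, C5-C1 rises to a double bond, and C7-C3, a triple bond on the left-hand side, is a double bond on the right-hand side. No pair of atoms bonded on the left-hand side is parted on the right-hand side. The one group changed is the group on C2, bonded through its oxygen directly to this atom whose bonds change. On the left-hand side C2 is a doubly bonded end of the chain; on the right-hand side it is a ring carbon bonded to C1 and C3. This oxygen carries an acetyl group in the acetoxy member and a methyl group in the methoxy member, and neither of these has a bond that changes.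

One definition serves both members: right-hand side less left-hand side, taken between the separate, relaxed molecules of the two sides; lower means more negative or less positive, and a lower member is named only where the two differ by more than 1.0 kcal/mol; structures are not part of the comparison: reactants and products are the gas-phase ones in both media; what is compared throughout is the electronic reaction energy at B3LYP-D3(BJ)/def2-SVP.

The acetoxy member's reaction energy in the gas phase amounts to -62.7 kcal/mol, the methoxy member's to -59.1 kcal/mol: the acetoxy member is lower in reaction energy by 3.6 kcal/mol.

Taken in a conductor-like polarizable continuum model of toluene, the reaction energy is -62.3 kcal/mol in the acetoxy member's case and -58.5 kcal/mol in the methoxy member's, so that the acetoxy member lies 3.8 kcal/mol lower.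

On paper, the methoxy member's reaction forwards and the acetoxy member's backwards add up to an exchange, whose energy is the methoxy member's reaction energy less the acetoxy member's.

Putting the conductor-like model of toluene in place of the gas phase shifts the acetoxy member's reaction energy by +0.4 kcal/mol and the methoxy member's by +0.6 kcal/mol; the difference was +3.6 kcal/mol and becomes +3.8 kcal/mol: a change of 0.2 kcal/mol.

For this class the count runs over 67 pairs, which draw on 89 reactions: this change of medium shifts a reaction energy by 0.6 kcal/mol and the difference within a pair by 0.2 kcal/mol, median sizes; in eight pairs out of ten the difference changes by at most 0.5 kcal/mol; a lower member is named in the gas phase in 53 pairs; in the conductor-like model of toluene that member stays lower in 48, gives way in none, and the call is too close in 5; that count includes this pair.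

In the case of one more pair from this class, carry the difference in the gas phase over unchanged; eight times out of ten the difference in the conductor-like model of toluene lies within 0.5 kcal/mol of that; the lower member stays the lower in 48 of 53 pairs that can be ranked; single reaction energies are shifted at least twice as much, 0.6 kcal/mol against 0.2 kcal/mol in the median; the accuracy of the continuum model is not what these counts test.

For this pair the rule is off by 0.2 kcal/mol, a miss within the 0.5 kcal/mol that covers eight pairs in ten; in the gas phase as in the conductor-like model of toluene, the lower reaction energy belongs to the acetoxy member.

How often such an estimate holds was counted on some computed cases of the class; for further cases it may hold less often.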